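Two bonds have to be made in `O=C1CC[N+:9](=[CH2:7])[N-:4]1.FC(F)C[C:5]#[CH:1]>>O=C1CC[N:9]2[CH2:7][C:5](CC(F)F)=[CH:1][N:4]12`: C7-C5 and N4-C1. No bond is drawn as breaking, but C7-N9 drops to a single bond, and C5-C1 is drawn triple on the left and double on the right.

As drawn, from left to right, this step is a 1,3-dipolar cycloaddition of an azomethine imine to an alkyne.

Take the two partners one at a time. One partner, `C=[N+]1CCC(=O)[N-]1`, is a five-membered ring made of a carbonyl carbon, two methylene groups and two nitrogens bonded to each other. With labels it reads `O=C1CC[N+:9](=[CH2:7])[N-:4]1`: N9 carries the formal positive charge and a double bond to the methylene carbon C7, and N4 carries the formal negative charge and is bonded to N9 and to the carbonyl carbon. The other partner, `FC(F)C[C:5]#[CH:1]`, is a terminal alkyne: C1 is the end carbon and holds a hydrogen, and C5 carries the difluoroethyl group. So C7 has to find C5, and N4 has to find C1.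

On the right stands `O=C1CC[N:9]2[CH2:7][C:5](CC(F)F)=[CH:1][N:4]12`. A new ring runs through N9, C7, C5, C1 and N4, and the old ring stays, sharing the bond between the two nitrogens with it. The difluoroethyl group stays on C5, and C1 keeps its hydrogen. C7 is a methylene carbon on both sides of the arrow, and it ends up bonded to C5 and N9. N4 ends up bonded to C1, to N9 and to the carbonyl carbon.

To read the path, two conventions come in. Unless something else is named, an energy here is an electronic energy at B3LYP-D3(BJ)/def2-SVP in the gas phase and a barrier is counted from the complex of the two partners. Also, by bond order is meant the Wiberg bond order in the IAO basis. The path runs in one stage.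

Look at the two new bonds, C7-C5 and N4-C1, at a point on the path: the point at 25% of the stretch of the path in which the bonds change has an electronic energy at B3LYP-D3(BJ)/def2-SVP in the gas phase of 12.4 kcal/mol above the complex of the two partners, with 2.37 Å for C7-C5 (bond order 0.19), 2.32 Å for N4-C1 (0.17).

Where does the transition state lie? 37% of the stretch of the path in which the bonds change lies before the transition state.

Is that transition state early or late? Early or late is judged here by the bond orders: on average the two forming bonds have come 29% of their way at the transition state (early under 40%, late over 60%), which makes it early; the place on the way, in per cent of the stretch, is a second measure.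

And how high does it stand? The calculation gives a 14.0 kcal/mol barrier at B3LYP-D3(BJ)/def2-SVP in the gas phase, in electronic energy, above the complex of the two partners. Beside it stands a 16.6 kcal/mol barrier at ωB97M-V/def2-TZVP//B3LYP-D3(BJ)/def2-SVP in the gas phase, in electronic energy, above the complex of the two partners.

Then look again at C7-C5 and N4-C1: the point at 51% of the stretch of the path in which the bonds change has an electronic energy at B3LYP-D3(BJ)/def2-SVP in the gas phase of 10.4 kcal/mol above the complex of the two partners, with 2.00 Å for C7-C5 (bond order 0.56), 2.08 Å for N4-C1 (0.47).

The path goes on beyond the point at 51% of that stretch: the energy there is still 63.0 kcal/mol above the minimum at the product end of the path. The step comes to a -52.6 kcal/mol reaction energy at B3LYP-D3(BJ)/def2-SVP in the gas phase, in electronic energy, between the minima at the two ends of the path.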